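The forecaster could see the drawn structures, the bonds that change, the level and the medium; it could see no length, no bond order and no energy of the calculation. The reactant is `C[C@H]1C[C@@]2(O)C[C@@H]12`, written with labels as `O[C@@:5]12C[C@H:3]([CH3:4])[C@@H:1]1C2`. In it C3 carries both the methyl carbon C4 and the hydrogen H3, C3 is bonded to C1, and C1 is bonded to C5, the carbon that bears the hydroxyl group. The bond C5-C1 is shared by a three-membered and a four-membered ring. On the product side stand `O[C+:5]1C[C-:3]=[CH:1]C1`, a five-membered ring drawn with a positive formal charge on C5 and a negative one on C3, and methane, `[CH4:4]`. Between the two drawings C4-H3 forms, while C3-H3, C4-C3 and C5-C1 each break.

The forecaster reasoned that two strong bonds at C3 are given up for a single new one. It thought that the tight arrangement of three centres at C3 would add to the cost. The opening of the small rings and the hydroxyl group on C5 were expected to help somewhat, but the forecaster judged that the ring product would remain high in energy. A very high barrier was therefore expected. For the geometry, the forecaster pictured the methyl group as largely detached while the hydrogen moves from C3 to C4, and it expected C3-H3 to be noticeably stretched but not broken. The forecaster argued that C5-C1 would respond only once an empty orbital had developed at C3, and that this bond should be only slightly elongated at the transition state. The forecaster judged the transition state to be late overall, because it thought that the step costs energy and that the loss of methane would be well advanced there.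

The saddle point and the energies at B97-D3/def2-mSVP are those of the data set of Grambow, Pattanaik and Green: electronic energies in the gas phase, each side as the set optimised it, the molecules of a side together as one complex. The set checked that the motion of the imaginary mode fits the bonds that change and reports no path followed down from the saddle point. Bond orders (Wiberg, IAO basis) and IAO charges are ours, at B3LYP-D3(BJ)/def2-SVP on the set's geometries, as is any energy named at that level.

The geometry at the saddle point comes before the energies. For the bond between C3 and its hydrogen, the optimised structures have a C3-H3 distance of 1.10 Å in the reactant and a C3-H3 distance of 1.24 Å at the transition state. On this length, the forecast of 1.35 Å for C3-H3 was 0.11 Å too long, which counts as a hit. The new bond to the methyl carbon appears with a C4-H3 distance of 1.38 Å, and the methyl carbon stands off C3 with a C4-C3 distance of 2.36 Å. The ring bond is next: the calculation finds a C5-C1 distance of 1.52 Å in the reactant and a C5-C1 distance of 1.63 Å at the transition state. The forecast of 1.60 Å for C5-C1 was 0.03 Å too short, which counts as a hit.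

The bond orders describe the same picture in shares. For the two bonds that C3 gives up, C4-C3 has made 51% of its change in bond order, and C3-H3 has made 41% of its change in bond order. For the other two, C4-H3 has made 40% of its change in bond order, and C5-C1 has made 20% of its change in bond order. The neighbouring bond in the ring appears as C3-C1 with a bond order of 1.19. On average the four forming and breaking bonds stand at 38% of their change in bond order. As to where the saddle point lies between the two sides: the blind forecast that the transition state would be late does not hold: this is an early transition state.

The mode that belongs to this saddle point has a single imaginary frequency of 1032i cm-1. The energies remain. The step has a reaction energy that comes to 52.8 kcal/mol. For the back reaction the data set gives a reverse barrier above the products' complex that comes to 32.2 kcal/mol. In the forward direction the computed value is a barrier above the reactant that comes to 85.0 kcal/mol. Against that figure, the blind forecast of 95.0 kcal/mol for the barrier was 10.0 kcal/mol too high. A second calculation, at the more reliable ωB97M-V/def2-TZVP//B3LYP-D3(BJ)/def2-SVP, gives this step a forward barrier of 95.2 kcal/mol.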